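Which bonds are new and which change in the step `[cH:11]1[cH:9][n:1][n:8][cH:6][n:7]1.C[C:3](C)=[CH:5]C=O>>C[C:3]1(C)[C@H:6]2[N:8]=[N:1][C@H:9]([CH:11]=[N:7]2)[C@@H:5]1C=O`, and between which labelled atoms? C3 carries two methyl groups, and C5, its partner in the carbon-carbon double bond, carries a hydrogen and the aldehyde group. C6 carries a hydrogen and stands between N7 and N8; C9 carries a hydrogen and stands between N1 and C11, and C11 also carries a hydrogen. The step drawn here, read from left to right, is a Diels-Alder reaction of an azine with an alkene. The azine is a six-membered ring of three carbons and three nitrogens, with N1 and N8 adjacent and N7 bonded to C6 and C11. The alkene is an aldehyde with five carbons. The product is one bicyclic molecule. Two bonds form: C9-C5 and C6-C3. C5-C3 drops to a single bond. In the former azine ring, C9-N1, N8-C6, C11-C9 and C6-N7 drop to single bonds, and N1-N8 and C11-N7 each rise to a double bond. No atom pair bonded on the left is parted on the right. C6 and C9 are the bridgeheads, linked by three bridges of two atoms each: N1 with N8, N7 with C11, and C3 with C5. At C6 the new neighbour C3 bears the two methyl groups; at C9 the new neighbour C5 bears the aldehyde group. By reaction energy is meant the difference between the separate, relaxed molecules of the two sides; the energies are electronic, in the gas phase; one set of geometries, optimised at B3LYP-D3(BJ)/def2-SVP, serves both levels. At B3LYP-D3(BJ)/def2-SVP this step's reaction energy is -8.2 kcal/mol; at B3LYP-D3(BJ)/def2-TZVP it is -2.8 kcal/mol: a shift of +5.4 kcal/mol. Within the class, over 586 counted steps, the shift has its median at +6.0 kcal/mol; +5.1 kcal/mol to +7.5 kcal/mol holds eight of ten; among those counted, this step lies inside that span. For a further step in this class, add 6.0 kcal/mol to the value at B3LYP-D3(BJ)/def2-SVP, and the result estimates its reaction energy at B3LYP-D3(BJ)/def2-TZVP, usually to within 1.5 kcal/mol (how far the span above reaches from its median); the margin is on the shift between the two levels alone, not on how accurate either level is. For this step the rule yields -8.2 kcal/mol plus 6.0 kcal/mol, that is -2.2 kcal/mol, where B3LYP-D3(BJ)/def2-TZVP gives -2.8 kcal/mol, a gap of 0.6 kcal/mol, inside the margin.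

How often such an estimate holds was counted on some computed cases of the class; for further cases it may hold less often.

With the geometries unchanged, a better level, ωB97M-V/def2-TZVP, gives this step a reaction energy of -14.5 kcal/mol.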